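In `FC(F)[CH2:4][OH:8].Fc1cc(F)cc([CH:1]=[O:2])c1>>FC(F)[CH:4]=[O:8].Fc1cc(F)cc([CH2:1][OH:2])c1`, two bonds have to be made, H4-C1 and H8-O2, and two have to be broken, H4-C4 and O8-H8. The step drawn here, read from left to right, is an uncatalysed transfer of two hydrogens from an alcohol to a carbonyl group. On the left, C4 carries O8, H4 and a carbon bearing two fluorines, while C1 is the carbonyl carbon of an aldehyde on a benzene ring with two fluorine substituents. H4 passes from carbon to carbon, and H8 passes from oxygen to oxygen. In the drawn products, C4-O8 rises to a double bond and C1-O2 drops to a single bond.

The saddle point of this exchange and the minima on both sides were optimised at B3LYP-D3(BJ)/def2-SVP, and every other level named below is a single point on those geometries. How high does the barrier stand at the level of the geometry? What do the other levels give for this same saddle point, and how far do those values lie from the first? Here the level is B3LYP-D3(BJ)/def2-SVP in the gas phase, energies are told in electronic energy and a barrier is measured from the separated molecules, save where something else is named.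

The comparison starts from a barrier that comes to 25.3 kcal/mol above the separated molecules, in electronic energy at B3LYP-D3(BJ)/def2-SVP in the gas phase. The next level keeps the functional and changes the basis set. For the saddle point, the calculation then yields a barrier that comes to 30.0 kcal/mol above the separated molecules, in electronic energy at B3LYP-D3(BJ)/def2-TZVP//B3LYP-D3(BJ)/def2-SVP in the gas phase. The last level keeps that basis set and changes the functional. Here the step has a barrier that comes to 26.7 kcal/mol above the separated molecules, in electronic energy at PBE0-D3(BJ)/def2-TZVP//B3LYP-D3(BJ)/def2-SVP in the gas phase.

Now the two ends of the step, read in the drawn direction. The first entry is a reaction energy that comes to 11.3 kcal/mol between the separate, relaxed molecules of the two sides, in electronic energy at B3LYP-D3(BJ)/def2-SVP in the gas phase. The second entry is a reaction energy that comes to 10.8 kcal/mol between the separate, relaxed molecules of the two sides, in electronic energy at B3LYP-D3(BJ)/def2-TZVP//B3LYP-D3(BJ)/def2-SVP in the gas phase. The third entry is a reaction energy that comes to 10.7 kcal/mol between the separate, relaxed molecules of the two sides, in electronic energy at PBE0-D3(BJ)/def2-TZVP//B3LYP-D3(BJ)/def2-SVP in the gas phase.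

What separates each single-point barrier from the barrier at the level of the geometry? Taking the levels in the same order, set against B3LYP-D3(BJ)/def2-SVP, B3LYP-D3(BJ)/def2-TZVP//B3LYP-D3(BJ)/def2-SVP raises the barrier, counted from the separated molecules, by 4.7 kcal/mol; both barriers are in electronic energy in the gas phase. For the remaining level, set against B3LYP-D3(BJ)/def2-SVP, PBE0-D3(BJ)/def2-TZVP//B3LYP-D3(BJ)/def2-SVP raises the barrier, counted from the separated molecules, by 1.4 kcal/mol; both barriers are in electronic energy in the gas phase.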